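Look at the two reactants as drawn, `N[C:1](=O)[O:7]O` and `C[CH:5]=[CH2:4]`. C1 is a carbonyl carbon that carries an amino group and the oxygen O7, and O7 in turn carries a hydroxyl oxygen. In the alkene, C5 bears a methyl group and C4 is the methylene end. What has to change to reach `C[C@@H:5]([C:1](N)=O)[CH2:4][O:7]O`? C5-C1 forms, C4-O7 forms, and C1-O7 breaks. C5-C4 drops to a single bond. The four reacting atoms make a ring of four at the transition state.

What would you expect from the structures alone? The forecaster reasoned that a four-membered closure of this kind should be costly. It thought, probably mistakenly, that the polarity of the partners would ease the cost somewhat, with O7 taking the unsubstituted carbon C4 while the methyl group would support positive character on C5; the usual polarity would instead pair the electrophilic C1 with C4, and O7 with C5. The forecaster argued that C1-O7 would have to stretch considerably before the alkene could come close. It reasoned that this cleavage should unlock the additions, so C1-O7 was expected to be further along than C4-O7 at the saddle point. The forecaster pictured the new bond C4-O7 as only partly made, and it expected that bond to have a similar or slightly shorter distance than the stretched one.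

The RGD1 data set gives the saddle point and the energies: electronic energies at B3LYP-D3/TZVP in the gas phase, each side as the set optimised it, each molecule on its own. Ours, on the set's geometries, are the bond orders (Wiberg, IAO basis) and the IAO charges, at B3LYP-D3(BJ)/def2-SVP. The set assigned the saddle point to this reaction with a trained classifier, and it reports no path followed from it at a DFT level.

How long are the three bonds in that four-membered ring? The optimised saddle point has C5-C1 at 1.99 Å and C4-O7 at 1.90 Å and C1-O7 at 1.68 Å at the transition state. Take the breaking bond: the forecast of 2.05 Å for C1-O7 was 0.37 Å too long. For the new bond to oxygen, the forecast of 1.98 Å for C4-O7 was 0.08 Å too long, which counts as a hit.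

How far has each bond come? In shares of bond order, C1-O7 has made 45% of its change in bond order, and C4-O7 has made 43% of its change in bond order. The blind forecast that C1-O7 would be further along than C4-O7 at the transition state does not hold: at the transition state, C1-O7 and C4-O7 are about equally far along. The carbon-carbon bond belongs in the same picture: C5-C1 has made 45% of its change in bond order at the transition state. The alkene bond shows a C5-C4 bond order of 1.35. Where does that place the structure between the two sides? The saddle point is central, with a synchronicity of 0.99 at the transition state.

Now you can ask how high it lies. The calculation finds a 53.1 kcal/mol barrier above the separate reactants. The blind forecast of 44.0 kcal/mol for the barrier was 9.1 kcal/mol too low. How do the two sides compare? The product side stands at a reaction energy that comes to -14.0 kcal/mol. For the way back you get a reverse barrier of 67.1 kcal/mol above the product.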